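`C[c:8]1[n:7][n:3][cH:1][n:6][n:5]1.CC/[CH:10]=[CH:11]/C=O>>CC[C@H:10]1[C@@:8]2(C)[N:7]=[N:3][C@H:1]([N:6]=[N:5]2)[C@@H:11]1C=O`

`C[c:8]1[n:7][n:3][cH:1][n:6][n:5]1.CO/[CH:10]=[CH:11]/C=O>>CO[C@H:10]1[C@@:8]2(C)[N:7]=[N:3][C@H:1]([N:6]=[N:5]2)[C@@H:11]1C=O`

The pair shown is made of two reactions of a single class: each time, from left to right as drawn, a Diels-Alder reaction of an azine with an alkene or allene.

Both reactions take the same tetrazine on the left-hand side: a six-membered ring of C8, N7, N3, C1, N6 and N5, with a methyl group on C8 and a hydrogen on C1. Its partner in each case is an alkene with the double bond C10-C11, and C11 carries an aldehyde group. The right-hand side of each reaction is a single bicyclic molecule with C8 and C1 as bridgeheads, joined by three two-atom bridges: N7-N3, N5-N6 and C10-C11. Two new bonds stand there, C8-C10 and C1-C11. C10-C11 drops to a single bond, and so do C8-N5, C8-N7, N6-C1 and N3-C1. N5-N6 and N7-N3 each rise to a double bond. No connection between atoms of the left-hand side is lost. The one group that is changed stands on C10: an ethyl group in the ethyl member, a methoxy group in the methoxy member. On the left-hand side it sits directly on the double bond, on the carbon without the aldehyde group. On the right-hand side it sits on the same atom C10, now a ring atom bonded to C8 and C11, and so on an atom whose bonds change.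

Lower means more negative or less positive, and a lower member is named only where the two differ by more than 1.0 kcal/mol; the four numbers rest on the structures optimised at B3LYP-D3(BJ)/def2-SVP; the reaction energies compared are electronic ones, for the gas phase; right-hand side less left-hand side, taken between the separate, relaxed molecules of the two sides: that is either member's reaction energy. For the reaction energy at B3LYP/def2-SVP the calculation returns -5.4 kcal/mol for the ethyl member and 1.1 kcal/mol for the methoxy member: the ethyl member is lower in reaction energy by 6.5 kcal/mol. At B3LYP-D3(BJ)/def2-SVP the ethyl member shows a reaction energy of -16.6 kcal/mol, the methoxy member one of -8.8 kcal/mol; the two differ by 7.8 kcal/mol, with the ethyl member the lower. Subtracting the ethyl member's reaction energy from the methoxy member's gives the energy of a formal exchange: the methoxy member's reaction forwards, the ethyl member's backwards. Between B3LYP/def2-SVP and B3LYP-D3(BJ)/def2-SVP the shifts in reaction energy are -11.2 kcal/mol for the ethyl member, -9.9 kcal/mol for the methoxy member; the difference between the two changes by 1.3 kcal/mol, from +6.5 kcal/mol to +7.8 kcal/mol. The count for this class covers 319 pairs built from 277 reactions: one reaction energy shifts by 10.3 kcal/mol and a pair's difference by 1.0 kcal/mol (median sizes); in eight pairs out of ten the difference changes by 2.0 kcal/mol at most; for the 261 pairs that can be ranked at B3LYP/def2-SVP, the ranking at B3LYP-D3(BJ)/def2-SVP is the same in 209, reversed in 1 and too close to call in 51; this pair was itself counted for the class. If a further pair from the class is to be judged, the difference at B3LYP-D3(BJ)/def2-SVP can be put equal to the one at B3LYP/def2-SVP, a rule that is off by 2.0 kcal/mol or less eight times out of ten; in 209 of the 261 ranked pairs the lower member stays the same; one reaction energy alone shifts by 10.3 kcal/mol in the median, at least double the 1.0 kcal/mol of a difference; whether either level is right in itself, these counts do not say. For this pair the rule is off by 1.3 kcal/mol, a miss within the 2.0 kcal/mol that covers eight pairs in ten; and the ethyl member keeps the lower reaction energy from B3LYP/def2-SVP to B3LYP-D3(BJ)/def2-SVP.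

How often such an estimate holds was counted on some computed cases of the class; for further cases it may hold less often.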